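Notes to self, the pair as drawn: `C[BH-:4](C)[N+:5](c1cc(F)cc(F)c1)=[CH2:6]>>C[B:4](C)[N:5](c1cc(F)cc(F)c1)[CH3:6]` and `CC(=O)OC[N+:5]([BH-:4](C)C)=[CH2:6]>>CC(=O)OC[N:5]([B:4](C)C)[CH3:6]`.

The two reactions drawn here belong to one class: read from left to right, each is a hydride shift from boron to carbon in the Lewis adduct of a borane and an imine.

Only the group on N5 differs between the two drawings. In the 3,5-difluorophenyl member, N5 bears a benzene ring directly, through a ring carbon, with fluorine on both positions meta to that carbon. In the acetoxymethyl member, N5 bears a methylene carbon, and that carbon carries the single-bonded oxygen of an acetate ester. Everything else is shared. Each reactant has a boron, B4, with two methyl groups and H4, bonded to N5; N5 is joined by a double bond to the terminal methylene carbon C6. As drawn, B4 carries the formal negative charge and N5 the formal positive one. In both members one bond forms, H4-C6, and one breaks, B4-H4, and C6-N5 drops to a single bond. The changed group sits right on N5, an atom of the reacting core: one bond from B4, one bond from C6. Each product is neutral, with no formal charges: B4 is three-coordinate, holding its two methyl groups and N5, and C6 is now a methyl group on N5, next to the 3,5-difluorophenyl ring or the acetoxymethyl group.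

The kind of energy and the level stay the same throughout: electronic energy, at B3LYP-D3(BJ)/def2-SVP; which barrier is the lower is said only for gaps over 1.0 kcal/mol; the two barriers have one kind of zero: the reactant at its lowest located minimum; the energies in both media rest on the geometries optimised in the gas phase.

The 3,5-difluorophenyl member's barrier stands at 24.0 kcal/mol and the acetoxymethyl member's at 25.4 kcal/mol in the gas phase: the 3,5-difluorophenyl member has the lower one, by 1.4 kcal/mol.

In a conductor-like polarizable continuum model of toluene, the 3,5-difluorophenyl member has a barrier of 25.1 kcal/mol and the acetoxymethyl member one of 27.2 kcal/mol; the 3,5-difluorophenyl member's is the lower by 2.1 kcal/mol.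

With the change of medium the 3,5-difluorophenyl member's barrier moves by +1.1 kcal/mol and the acetoxymethyl member's by +1.8 kcal/mol; with its sign, as the acetoxymethyl member's barrier less the 3,5-difluorophenyl member's, the gap reads +1.4 kcal/mol and then +2.1 kcal/mol: a move of 0.7 kcal/mol.

Across 115 counted pairs of 80 reactions in this class, the median size of a barrier's move is 1.4 kcal/mol, that of a gap's move 0.3 kcal/mol; 0.6 kcal/mol or less holds for eight of ten gaps; counted over the 75 pairs whose gap is called in the gas phase: the same order in the conductor-like model of toluene in 71, the other order in none, too close to call in 4; this pair is among those counted.

With a further pair of the class in view, the gap in the gas phase carries over to the conductor-like model of toluene as it is, within 0.6 kcal/mol in eight cases of ten; a barrier by itself moves by 1.4 kcal/mol in the median, at least twice as far as a gap (0.3 kcal/mol); how true the continuum model is lies outside these numbers.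

Worked on this pair: a move of 0.7 kcal/mol, beyond the 0.6 kcal/mol that eight of ten keep; and the order stands: the lower barrier is the 3,5-difluorophenyl member's in the gas phase and in the conductor-like model of toluene.

How often such an estimate holds was counted on some computed cases of the class; for further cases it may hold less often.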